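How high is the barrier of this step, and what does its transition state look like?

Start with what a forecaster could see: the structures, the bonds that change and what was asked. It could see no number from the calculation. Here is the step as drawn: `C[BH-:6](C)/[O+:7]=[CH:5]/Cc1ccccc1F>>C[B:6](C)[O:7][CH2:5]Cc1ccccc1F`. As drawn, from left to right, this step is a hydride shift from boron to carbon in the Lewis adduct of a borane and a carbonyl compound.

Read the reactant slowly. B6 carries two methyl groups and H6, and O7 links B6 to C5, with a double bond on the carbon side. Boron has a formal negative charge and oxygen a formal positive one. C5 also holds one hydrogen and a methylene group joined to a fluorinated benzene ring. In the product O7 joins B6 and C5 by single bonds, and neither atom has a formal charge. So the B6-H6 bond breaks, the H6-C5 bond forms, and C5-O7 drops to a single bond.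

Now follow the forecaster. The forecaster reasoned that the neutral product should be far more stable than the charge-separated adduct, so the step should run strongly downhill. It thought that the two methyl groups would loosen B6-H6 and that the cationic C5 would be eager to take the hydride. The forecaster inferred its figure for the barrier from these two pushes and from charge that should already be organised for the transfer. The forecaster expected an early transition state because the step should be so strongly exothermic and a cationic carbon should pull on the hydride. At that saddle point B6-H6 should be only moderately stretched, and H6-C5 should still be long.

With that in mind, we can turn to the calculation. Before any energy, one convention: barriers are counted from the reactant at its lowest located minimum; unless something else is named they are given in enthalpy, in the gas phase, at ωB97M-V/def2-TZVP//B3LYP-D3(BJ)/def2-SVP. The balance of the whole step is a reaction energy in enthalpy between the separate, relaxed molecules of the two sides at ωB97M-V/def2-TZVP//B3LYP-D3(BJ)/def2-SVP in the gas phase that comes to -46.8 kcal/mol. The path runs in one stage. Several methods can be tried on the same geometries, so here is the climb for each of them. With the saddle point and the minima on both sides kept as optimised at B3LYP-D3(BJ)/def2-SVP, the barrier in enthalpy above the reactant at its lowest located minimum in the gas phase comes to 9.6 kcal/mol at B3LYP-D3(BJ)/def2-SVP, 9.6 kcal/mol at M06-2X/6-31G(d), 8.8 kcal/mol at M06-2X/def2-TZVP, 7.8 kcal/mol at PBE0-D3(BJ)/def2-TZVP and 8.4 kcal/mol at ωB97M-V/def2-TZVP. The blind forecast of 8.0 kcal/mol for the barrier in enthalpy above the reactant at its lowest located minimum at ωB97M-V/def2-TZVP//B3LYP-D3(BJ)/def2-SVP in the gas phase lies 0.4 kcal/mol under the calculated value and counts as a hit.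

A continuum medium is the next question. Going from the gas phase to the SMD (solvation model based on density) continuum model of toluene at B3LYP-D3(BJ)/def2-SVP, in electronic energy, raises the barrier, counted from the reactant at its lowest located minimum, by 1.5 kcal/mol. Going from the gas phase to the SMD (solvation model based on density) continuum model of acetonitrile at B3LYP-D3(BJ)/def2-SVP, in electronic energy, raises the barrier, counted from the reactant at its lowest located minimum, by 3.4 kcal/mol.

Now look at the saddle point itself, back in the gas phase. It has a single imaginary frequency of 256i cm-1, and of the stretching of the two forming and breaking bonds in the imaginary mode, H6-C5 makes up 98%. The boron side of the transfer starts from B6-H6 measuring 1.23 Å at the reactant end of the path and reaches B6-H6 measuring 1.25 Å at the transition state. The forecast of 1.35 Å for B6-H6 is 0.10 Å longer than the calculated value and counts as a hit. The carbon side of the transfer ends with H6-C5 measuring 1.10 Å at the product end of the path. On the way there the path passes H6-C5 measuring 1.92 Å at the transition state. The forecast of 1.45 Å for H6-C5 is 0.47 Å shorter than the calculated value.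

Lengths are one measure, and bond orders and charges are another. For those, bond orders are Wiberg bond orders in the IAO basis and charges are IAO charges, at B3LYP-D3(BJ)/def2-SVP. H6 starts with a charge of -0.08 e on H6 at the reactant end of the path and reaches a charge of -0.01 e on H6 at the transition state. B6 starts with a charge of 0.09 e on B6 at the reactant end of the path and reaches a charge of 0.17 e on B6 at the transition state. The two bonds of the transfer carry a B6-H6 bond order of 0.80 and an H6-C5 bond order of 0.10. The two bonds to oxygen carry a C5-O7 bond order of 1.54 and a B6-O7 bond order of 0.38. Put as progress, H6-C5 stands at 10% of its change in bond order, and B6-H6 stands at 15% of its change in bond order. The two forming and breaking bonds have made 13% of their change in bond order on average. The saddle point has a synchronicity of 0.80 at the transition state. On the question of where it lies along the path, the blind forecast that the transition state would be early holds: the saddle point is early.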